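`CCOC(=O)C[S:4]C.C1C[CH:3]([Br:5])C1`

Look at the sulfur first: S4 carries a methyl group and a methylene group, and that methylene leads straight to the ester group. The other molecule is a four-membered carbon ring with one bromine on it. That bromine is Br5, and the ring carbon bearing it is C3, with a ring methylene on each side. Here is the reaction as drawn: `CCOC(=O)C[S:4]C.C1C[CH:3]([Br:5])C1>>CCOC(=O)C[S@+:4](C)[CH:3]1CCC1.[Br-:5]`. Which bonds change? S4-C3 forms and C3-Br5 breaks. Two neutral molecules go in; a positive sulfur and a bromide anion come out. As drawn, from left to right, this step is a bimolecular alkylation of a sulfide by an alkyl halide to a sulfonium salt.

What would you expect from these structures alone? The forecaster reasoned that a secondary carbon in this ring would resist the arrangement needed at the transition state. It expected the two flanking methylenes to stand in the way of the sulfur. It reasoned that the ester group would make the sulfur lone pair less available. Sulfur should still be a reasonably good nucleophile and bromide a good leaving group, yet the forecaster expected these features to push the barrier up. The forecaster reasoned that forming ions from neutral partners would cost energy and that the continuum would recover that cost only in part. It expected the step to end uphill in electronic energy.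

So how high is the barrier? Before any number, the convention: what follows is electronic energy at ωB97M-V/def2-TZVP on geometries from B3LYP-D3(BJ)/ma-def2-SVP (with p functions on hydrogen) in a conductor-like polarizable continuum model of acetonitrile wherever nothing else is named, with each barrier counted from the separated molecules; the geometries were optimised in that medium too. The calculation gives a 22.5 kcal/mol barrier in electronic energy above the separated molecules at ωB97M-V/def2-TZVP//B3LYP-D3(BJ)/ma-def2-SVP (with p functions on hydrogen) in a conductor-like polarizable continuum model of acetonitrile. On that height, the blind forecast of 29.0 kcal/mol for the barrier in electronic energy above the separated molecules at ωB97M-V/def2-TZVP//B3LYP-D3(BJ)/ma-def2-SVP (with p functions on hydrogen) in a conductor-like polarizable continuum model of acetonitrile came out 6.5 kcal/mol too high.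

Now walk from this bare energy through the other kinds. Zero-point energy is the vibrational energy that a molecule keeps even in its lowest vibrational state. Include it and you reach a 22.1 kcal/mol barrier in electronic energy with zero-point energy above the separated molecules at ωB97M-V/def2-TZVP//B3LYP-D3(BJ)/ma-def2-SVP (with p functions on hydrogen) in a conductor-like polarizable continuum model of acetonitrile. Next comes a 22.4 kcal/mol barrier in enthalpy above the separated molecules at ωB97M-V/def2-TZVP//B3LYP-D3(BJ)/ma-def2-SVP (with p functions on hydrogen) in a conductor-like polarizable continuum model of acetonitrile. What about free energy? The harmonic treatment brings a 33.6 kcal/mol barrier in free energy (harmonic, 1 atm) above the separated molecules at ωB97M-V/def2-TZVP//B3LYP-D3(BJ)/ma-def2-SVP (with p functions on hydrogen) in a conductor-like polarizable continuum model of acetonitrile. Treat the low modes after Grimme and you find a 35.1 kcal/mol barrier in free energy (low modes after Grimme, 1 atm) above the separated molecules at ωB97M-V/def2-TZVP//B3LYP-D3(BJ)/ma-def2-SVP (with p functions on hydrogen) in a conductor-like polarizable continuum model of acetonitrile. Then take the standard state. The Grimme treatment now stands at a 33.2 kcal/mol barrier in free energy (low modes after Grimme, 1 M) above the separated molecules at ωB97M-V/def2-TZVP//B3LYP-D3(BJ)/ma-def2-SVP (with p functions on hydrogen) in a conductor-like polarizable continuum model of acetonitrile. The harmonic treatment stands at a 31.7 kcal/mol barrier in free energy (harmonic, 1 M) above the separated molecules at ωB97M-V/def2-TZVP//B3LYP-D3(BJ)/ma-def2-SVP (with p functions on hydrogen) in a conductor-like polarizable continuum model of acetonitrile.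

From where are you counting, though? A second starting point carries a 26.8 kcal/mol barrier in electronic energy above the complex of the two partners at ωB97M-V/def2-TZVP//B3LYP-D3(BJ)/ma-def2-SVP (with p functions on hydrogen) in a conductor-like polarizable continuum model of acetonitrile. In free energy it carries a 26.0 kcal/mol barrier in free energy (low modes after Grimme, 1 atm) above the complex of the two partners at ωB97M-V/def2-TZVP//B3LYP-D3(BJ)/ma-def2-SVP (with p functions on hydrogen) in a conductor-like polarizable continuum model of acetonitrile.

And how far apart do the two zeros lie? Counted from the complex of the two partners the barrier in electronic energy at B3LYP-D3(BJ)/ma-def2-SVP (with p functions on hydrogen) in a conductor-like polarizable continuum model of acetonitrile is 5.6 kcal/mol higher than counted from the separated molecules. One caution: in a basis of this size each partner borrows the other's basis functions once the two are close, which lowers the complex and the transition state by a few kcal/mol against the separated molecules (basis-set superposition).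

Where does the step lead? The two sides show a reaction energy in electronic energy between the separate, relaxed molecules of the two sides at ωB97M-V/def2-TZVP//B3LYP-D3(BJ)/ma-def2-SVP (with p functions on hydrogen) in a conductor-like polarizable continuum model of acetonitrile that comes to -2.4 kcal/mol. For this end of the step, the blind forecast of 6.0 kcal/mol for the reaction energy in electronic energy between the separate, relaxed molecules of the two sides at ωB97M-V/def2-TZVP//B3LYP-D3(BJ)/ma-def2-SVP (with p functions on hydrogen) in a conductor-like polarizable continuum model of acetonitrile came out 8.4 kcal/mol too high. The path ends with a reaction energy in electronic energy between the minima at the two ends of the path at ωB97M-V/def2-TZVP//B3LYP-D3(BJ)/ma-def2-SVP (with p functions on hydrogen) in a conductor-like polarizable continuum model of acetonitrile that comes to -4.8 kcal/mol. The geometry method has a reaction energy in electronic energy between the minima at the two ends of the path at B3LYP-D3(BJ)/ma-def2-SVP (with p functions on hydrogen) in a conductor-like polarizable continuum model of acetonitrile that comes to -4.3 kcal/mol.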